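`O=[C:2]1[C@@H]2C[CH2:6][N:9]2[CH2:3]1`

Which bonds change when this bicyclic ketone opens to a monocyclic aldehyde? The bonds change in a ring of five reacting atoms at the saddle point, C2, H6, C6, N9 and C3, in the step `O=[C:2]1[C@@H]2C[CH2:6][N:9]2[CH2:3]1>>O=[CH:2][C@@H]1C[CH:6]=[N+:9]1[CH2-:3]`. The steps of one class all share one pattern of changing bonds between the same elements; in this step a carbon-hydrogen bond forms, a carbon-carbon bond breaks, a carbon-hydrogen bond breaks and a carbon-nitrogen single bond becomes a double bond; the members are steps that start from one molecule, taken from two public data sets and computed anew. The sorting looks at the changing bonds and at which of them share an atom, at nothing beyond in the molecule; the members hold up to 10 non-hydrogen atoms.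

The reactant is a bicyclic ketone of two four-membered rings that share the bond from N9 to an unlabelled ring-fusion carbon. One ring holds C2, C3, N9 and that carbon; the other holds C6, N9, that carbon and an unlabelled methylene group. C2 is the carbonyl carbon, C3 is a methylene group between C2 and N9, and C6 is a methylene group on N9 that carries H6. In the step, C2-C3 breaks and the ring that holds the carbonyl group opens. C6-H6 breaks, and C2-H6 forms at the carbonyl carbon. N9-C6 rises to a double bond. The product has one four-membered ring, with a formal positive charge on N9, and the former ring-fusion carbon bears a formyl group made of C2, the oxygen and H6. C6 now bears one hydrogen, and C3 stands outside the ring as a methylene end on N9 with a formal negative charge.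

Both barriers count from the minimum at the reactant end of the path, at B3LYP-D3(BJ)/def2-SVP in the gas phase, with geometries and harmonic frequencies of that level; in this class one molecule passes through the saddle point. At absolute zero the vibrations still hold energy, the zero-point energy; its change up to the saddle point corrects the electronic barrier. In electronic energy the barrier is 56.5 kcal/mol, with zero-point energy 53.7 kcal/mol: this step's correction comes to -2.8 kcal/mol. Among 69 steps of this class the correction runs from -6.5 kcal/mol to -4.4 kcal/mol in four cases of five, with -5.8 kcal/mol as its median; the step told here lies over that range. A margin of 1.4 kcal/mol around the electronic barrier less 5.8 kcal/mol took in at least four in five of these steps: keep it for a further step. Applied here the rule yields 50.7 kcal/mol, the calculation 53.7 kcal/mol; that leaves 3.0 kcal/mol, which is outside the margin.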